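Notes to self on what "the barrier" means for this cycloaddition. Start with the drawings. The diene is `Cl[C:2]1=[CH:8][CH:6]=[CH:5]C1`: a five-membered ring in which C2 carries the chlorine and is flanked by the ring methylene, while C5, the other diene terminus, carries only hydrogen. The alkene partner is `COC(=O)[C:4](Br)=[CH2:1]`: C4 bears both the bromine and the methyl ester group, and C1 is a plain methylene end. In the product `COC(=O)[C@@:4]1(Br)[C@@:2]2(Cl)C[C@H:5]([CH:6]=[CH:8]2)[CH2:1]1` the two halogen-bearing carbons are neighbours. Two bonds form, C2-C4 and C5-C1. C2-C8, C6-C5 and C4-C1 each drop to a single bond, and C8-C6 rises to a double bond. The reacting atoms make a ring of six atoms at the transition state, which is exo with the diene s-cis.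

How high is the saddle point, and counted from where? A convention comes before any number: unless something else is named, an energy here is an electronic energy at ωB97M-V/def2-TZVP on geometries from B3LYP-D3(BJ)/def2-SVP in the gas phase, and a barrier is counted from the separated molecules. On that footing the calculation gives an 11.5 kcal/mol barrier in electronic energy above the separated molecules at ωB97M-V/def2-TZVP//B3LYP-D3(BJ)/def2-SVP in the gas phase.

What happens if the zero is the complex that the two partners form? The same saddle point then shows an 18.4 kcal/mol barrier in electronic energy above the complex of the two partners at ωB97M-V/def2-TZVP//B3LYP-D3(BJ)/def2-SVP in the gas phase. For the geometry's own level, counted from the complex of the two partners the barrier in electronic energy at B3LYP-D3(BJ)/def2-SVP in the gas phase is 10.1 kcal/mol higher than counted from the separated molecules. One caution: in a basis of this size each partner borrows the other's basis functions once the two are close, which lowers the complex and the transition state by a few kcal/mol against the separated molecules (basis-set superposition).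

Next question: what do other levels make of the same geometries? Side by side, the barrier in electronic energy above the separated molecules in the gas phase, always with the saddle point and the minima on both sides as optimised at B3LYP-D3(BJ)/def2-SVP, comes to 3.8 kcal/mol at B3LYP-D3(BJ)/def2-SVP, 4.3 kcal/mol at B3LYP-D3(BJ)/6-31G(d), 1.7 kcal/mol at PBE0-D3(BJ)/def2-SVP, 13.6 kcal/mol at ωB97X-D/def2-TZVP and 11.5 kcal/mol at ωB97M-V/def2-TZVP. Against the geometry's own level, in electronic energy in the gas phase, the change from B3LYP-D3(BJ)/def2-SVP to B3LYP-D3(BJ)/6-31G(d)//B3LYP-D3(BJ)/def2-SVP moves the barrier, counted from the separated molecules, by 0.5 kcal/mol, which counts as about the same. Next, in electronic energy in the gas phase, the change from B3LYP-D3(BJ)/def2-SVP to PBE0-D3(BJ)/def2-SVP//B3LYP-D3(BJ)/def2-SVP lowers the barrier, counted from the separated molecules, by 2.1 kcal/mol. With the range-separated functional, in electronic energy in the gas phase, the change from B3LYP-D3(BJ)/def2-SVP to ωB97X-D/def2-TZVP//B3LYP-D3(BJ)/def2-SVP raises the barrier, counted from the separated molecules, by 9.8 kcal/mol.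

Finally, what does a continuum medium do to the number? For acetonitrile, going from the gas phase to a conductor-like polarizable continuum model of acetonitrile at B3LYP-D3(BJ)/def2-SVP, in electronic energy, moves the barrier, counted from the separated molecules, by 0.1 kcal/mol, which counts as about the same, and going from the gas phase to the SMD (solvation model based on density) continuum model of acetonitrile at B3LYP-D3(BJ)/def2-SVP, in electronic energy, moves the barrier, counted from the separated molecules, by 0.6 kcal/mol, which counts as about the same. For toluene, going from the gas phase to a conductor-like polarizable continuum model of toluene at B3LYP-D3(BJ)/def2-SVP, in electronic energy, moves the barrier, counted from the separated molecules, by 0.2 kcal/mol, which counts as about the same, and going from the gas phase to the SMD (solvation model based on density) continuum model of toluene at B3LYP-D3(BJ)/def2-SVP, in electronic energy, raises the barrier, counted from the separated molecules, by 1.1 kcal/mol.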